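`[CH2:3]=[C:5](n1cncc1)c1ccccc1SCc1ccc(Cl)cc1.C[CH:6]C`

The bonds at stake are C3-C6 and C3-C5, and the drawing has to show what each does: `[CH2:3]=[C:5](n1cncc1)c1ccccc1SCc1ccc(Cl)cc1.C[CH:6]C>>C[CH:6](C)[CH2:3][C:5](c1ccccc1SCc1ccc(cc1)Cl)n1cncc1`. C3-C6 forms, between the methylene carbon C3 of the substrate and the radical carbon C6 of the isopropyl radical. C3-C5 becomes a single bond. No bond is drawn as breaking. In kind, the step is an addition of a carbon radical to the methylene end of a vinyl arene. What sits on the reacting atoms? C3 carries two hydrogens. C6 carries two methyl groups and one hydrogen. C5 carries an imidazole ring, bonded through nitrogen, and a benzene ring; the neighbouring position of that benzene ring holds a sulfur atom, which bears a chlorobenzyl group. In the product, the radical centre is drawn on C5.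

A sceptic wants the geometry before any energy. What is the length of the double bond in the reactant? The substrate has a C3-C5 length of 1.33 Å in the path's first minimum. How far apart are C3 and C6 at the saddle point, and what has happened to C3-C5 there? The computation yields a C3-C6 separation of 2.33 Å at the saddle, with a C3-C5 separation of 1.35 Å at the saddle point. Does the product answer to the drawing? Its computed structure shows C3-C6 measuring 1.55 Å in the path's last minimum and C3-C5 at 1.49 Å at the path's end.

Two questions remain: how large is the barrier, and where does the step end? For both, gas-phase electronic energy is meant, counted from the two partners' complex. Energies and structures rest on OrbMol v2, which is a neural network potential. The addition has a 4.7 kcal/mol barrier. Its balance is a -31.3 kcal/mol reaction energy between the path's two minima. One conformer and arrangement of the partners was followed, and a lower one may exist. The potential was trained to match ωB97M-V with def2-TZVPD.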